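Let us read the changing bonds straight off the drawing: `N[C@@H:9]([CH2:7]O)[CH:8]1O[O:3]1>>N[C@@H:9]1[O:3]O[C@H:8]1[CH2:7]O`. On the left we have a three-membered ring of one carbon and two oxygens, hung on a carbon that also carries an amino group and a hydroxymethyl group. On the right stands a four-membered ring with two carbons and both oxygens. C8-C7 forms, C9-O3 forms, C9-C7 breaks and C8-O3 breaks.

In the order reactant end of the path, transition state, product end, the bonds that change have these Wiberg orders (IAO basis, at B3LYP-D3(BJ)/def2-SVP): C8-C7 0.01, 0.43, 0.99; C9-O3 0.03, 0.06, 0.85; C9-C7 0.96, 0.28, 0.00; C8-O3 0.95, 0.24, 0.01.

C8-O3 is a carbon-oxygen bond of the small ring on the left, and C9-O3 is the bond that ties that same oxygen to the amine-bearing carbon on the right; in the calculation, among the bonds that form or break the one furthest along at the transition state is C8-O3, which breaks, at 75% of its change in bond order; the one least far along is C9-O3, which forms, at 4%.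

In e, and once more in the order reactant end of the path, transition state, product end, the labelled atoms bear these IAO charges, at B3LYP-D3(BJ)/def2-SVP: C7 -0.04, -0.07, -0.04; C9 -0.04, 0.08, 0.18; O3 -0.21, -0.51, -0.27; C8 0.30, 0.18, 0.07.

O3 is the ring oxygen that changes its carbon partner while it keeps its bond to the other oxygen, and for this atom we see that O3 is more negative at the transition state than at either end of the path: by 0.30 e than at the reactant end, by 0.24 e than at the product end.

C9 is the carbon with the amino group, the one that gives up the hydroxymethyl carbon and takes on an oxygen; on this side of the four reacting atoms, the largest shift toward positive charge among the labelled atoms on the way to the transition state is C9's: 0.12 e.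

Summed without regard to sign, the charge on the labelled atoms is larger at the transition state than at either end of the path.

The Wiberg orders of an atom's own changing bonds, summed at the reactant end of the path, then at the transition state, then at the product end: O3 (C9-O3 and C8-O3): 0.98, 0.30, 0.86, with its lowest value at the transition state; C9 (C9-O3 and C9-C7): 0.99, 0.34, 0.85, with its lowest value at the transition state.

Lowest at the transition state, by 0.10 or more against both ends, in 95, neither lowest nor highest by that much in 5, highest in 0: that is how the sum of the orders of an atom's changing bonds stands in every 100 labelled atoms, in the steps computed for this set as this one was, that have two or more such bonds and are more negative at the transition state than at either end of the path; O3 is among the 95 with the lowest sum at the transition state.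

For this swap of the hydroxymethyl group and the oxygen between the neighbouring carbons C9 and C8, the computed path has a barrier of 68.4 kcal/mol in electronic energy above the minimum at the reactant end of the path at ωB97M-V/def2-TZVP//B3LYP-D3(BJ)/def2-SVP in the gas phase.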